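The groups on and beside the reacting atoms can be read from the reaction as drawn, `O=c1o[cH:8][cH:5][cH:6][cH:3]1.C/[CH:9]=[CH:1]/C(F)(F)F>>C[C@H:9]1[C@H:3]2C(=O)O[C@H:8]([CH:5]=[CH:6]2)[C@@H:1]1C(F)(F)F`. As drawn, from left to right, this step is a Diels-Alder reaction of a 2-pyrone with an alkene. In the pyrone `O=c1[cH:3][cH:6][cH:5][cH:8]o1`, the ring oxygen sits on C8 and the lactone carbonyl carbon sits on C3, the two ends of the four-carbon run C8, C5, C6, C3. Each carbon of that run carries one hydrogen. The alkene `C/[CH:9]=[CH:1]/C(F)(F)F` is drawn trans: C9 bears a methyl group, C1 bears a trifluoromethyl group, and each carries one hydrogen. Two bonds form: C3-C9 joins the methyl-bearing carbon to the carbon beside the carbonyl, and C8-C1 joins the trifluoromethyl-bearing carbon to the carbon beside the ring oxygen. C9-C1 drops to a single bond. C3-C6 drops to a single bond, as does C5-C8, and C6-C5 rises to a double bond. New in the product `C[C@@H:9]1[C@@H:1](C(F)(F)F)[C@H:8]2[CH:5]=[CH:6][C@@H:3]1C(=O)O2` is a six-membered carbocycle, made up of C3, C6, C5, C8, C1 and C9, across which the lactone link now stands as a bridge between C3 and C8. The geometries come from B3LYP-D3(BJ)/def2-SVP; the barriers, electronic energies in the gas phase, count from the separated molecules. From M06-2X/def2-TZVP to ωB97M-V/def2-TZVP this step's barrier goes from 19.0 kcal/mol to 19.4 kcal/mol: by +0.4 kcal/mol. Of its class 180 steps are computed alike: for them that move has a median of +0.1 kcal/mol, and eight of ten lie between -0.3 kcal/mol and +0.4 kcal/mol: this step lies at the upper edge of that span. In the median the class hardly moves, by +0.1 kcal/mol: what matters is the allowance; the barrier at ωB97M-V/def2-TZVP of a next step computed alike is estimated by its barrier at M06-2X/def2-TZVP with the class's median added, give or take 0.4 kcal/mol: the sum lay that near in eight of ten or more of the steps counted. Taken as it is, this step's barrier at M06-2X/def2-TZVP misses the one at ωB97M-V/def2-TZVP by 0.4 kcal/mol; the class's median added gives a sum of 19.1 kcal/mol, 0.3 kcal/mol away: within the allowance. This step does not belong to the 180 steps counted.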